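The forecaster thought of a cycloreversion on seeing this ring: two ring bonds should break together, and the carbonyl carbon should leave with both its oxygens as carbon dioxide. The remaining three ring atoms would stay behind as a nitrile sulfide.

Let us put it on the board, so that we all look at the same atoms. The reactant is `O=[c:6]1[o:8][c:1](-c2ccccc2Cl)[n:7][s:2]1`. The ring has five atoms and carries an ortho-chlorophenyl group. Walking round from the carbonyl carbon C6, we meet O8, then C1 with the aryl group, then N7, then S2, and S2 closes back onto C6. The drawn products are `O=[C:6]=[O:8]` and `[S-:2][N+:7]#[C:1]c1ccccc1Cl`. Two bonds break, C1-O8 and S2-C6. C1-N7 and C6-O8 stay in place and change their order.

What should each breaking bond do? The forecaster reasoned that the two bonds would be very different. S2-C6 should be the weaker of the pair, a long and soft bond to a carbonyl carbon. The forecaster expected it to stretch a long way at the transition state. C1-O8 should be shorter and stiffer, with partial double-bond character in the ring. It should lengthen only moderately.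

Where on the path should the saddle point lie? The forecaster pictured both bonds clearly stretched with neither gone. It expected the carbon dioxide fragment to be only partly linear. The forecaster concluded that the transition state should be central.

And how high should it be? The forecaster argued that thermal extrusions of this type would need sustained heating. The forecaster thought conjugation of the aryl group with the forming nitrile could lower the barrier somewhat, while the ortho chlorine might twist that ring and weaken the effect a little. It inferred a barrier of the height that such heating would imply.

Those expectations stay on the board while we open the calculation. We need an energy scale now. The level is ωB97M-V/def2-TZVP//B3LYP-D3(BJ)/def2-SVP in the gas phase and the energies are given in electronic energy, unless something else is named; a barrier is counted from the reactant at its lowest located minimum. Setting the two sides of the equation against each other, we get a 17.9 kcal/mol reaction energy in electronic energy between the separate, relaxed molecules of the two sides at ωB97M-V/def2-TZVP//B3LYP-D3(BJ)/def2-SVP in the gas phase.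

Now the height of the climb from the reactant. On the geometries optimised at B3LYP-D3(BJ)/def2-SVP, the saddle point's and those of the minima on both sides, the barrier in electronic energy above the reactant at its lowest located minimum in the gas phase comes to 31.0 kcal/mol at B3LYP-D3(BJ)/def2-SVP, 31.7 kcal/mol at B3LYP/6-31G(d), 38.5 kcal/mol at M06-2X/6-31G(d), 37.4 kcal/mol at M06-2X/def2-TZVP and 38.3 kcal/mol at ωB97M-V/def2-TZVP. The blind forecast of 34.0 kcal/mol for the barrier in electronic energy above the reactant at its lowest located minimum at ωB97M-V/def2-TZVP//B3LYP-D3(BJ)/def2-SVP in the gas phase lies 4.3 kcal/mol under the calculated value.

What does a continuum around the molecule do to this climb? Going from the gas phase to the SMD (solvation model based on density) continuum model of acetonitrile at B3LYP-D3(BJ)/def2-SVP, in electronic energy, moves the barrier, counted from the reactant at its lowest located minimum, by 0.9 kcal/mol, which counts as about the same. Going from the gas phase to the SMD (solvation model based on density) continuum model of toluene at B3LYP-D3(BJ)/def2-SVP, in electronic energy, moves the barrier, counted from the reactant at its lowest located minimum, by 0.6 kcal/mol, which counts as about the same.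

Now the geometry, one breaking bond at a time. Take C1-O8. The optimised structures give C1-O8 at 1.37 Å at the reactant end of the path and C1-O8 at 2.04 Å at the transition state. The forecast of 1.90 Å for C1-O8 is 0.14 Å shorter than the calculated value and counts as a hit.

The other bond is S2-C6. Here we read S2-C6 at 1.79 Å at the reactant end of the path and S2-C6 at 2.17 Å at the transition state. The forecast of 2.45 Å for S2-C6 is 0.28 Å longer than the calculated value. The expectation that S2-C6 would stretch further than C1-O8 does not hold: C1-O8 has lengthened more.

We turn to the electrons. For what comes next, the bond orders are of Wiberg's kind, in the IAO basis and the charges are IAO charges, at B3LYP-D3(BJ)/def2-SVP. Start with the sulfur. The calculation assigns S2 with a charge of 0.35 e at the reactant end of the path and S2 with a charge of 0.13 e at the transition state. At the carbonyl carbon we have C6 with a charge of 0.37 e at the reactant end of the path and C6 with a charge of 0.51 e at the transition state. The ring oxygen that ends up in carbon dioxide completes the set. Here stand O8 with a charge of -0.30 e at the reactant end of the path and O8 with a charge of -0.44 e at the transition state.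

Now the bonds themselves at the saddle point. The bond order of S2-C6 at the transition state, 0.54, is larger than that of C1-O8, 0.28. The two bonds that stay in place carry a C1-N7 bond order of 2.22 at the transition state and a C6-O8 bond order of 1.53.

How far has each breaking bond travelled? C1-O8 has made 73% of its change in bond order, and S2-C6 has made 48% of its change in bond order. C1-O8 is further along than S2-C6 at the transition state, and along the path C1-O8 changes before S2-C6. The path has a single stage.

Where does that leave the saddle point on the whole path? The two breaking bonds have made 60% of their change in bond order on average at the transition state. The blind forecast that the transition state would be central does not hold: this is a late transition state.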